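Across this step every bond stays in place, the pyrrole ring and both indole units keep their connections, and the start and the end share one drawing: `[c:2]1(-[c:8]2[c:4]3c([nH][cH:7]2)ccc[cH:1]3)[c:6]([c:5]([nH][c:11]1C(=[O:3])OC)C(O)=O)-[c:9]1c2ccccc2[nH][cH:12]1`. The pyrrole, its nitrogen carrying a hydrogen, holds a methyl ester at C11, a carboxylic acid at C5, one indole through C6-C9 and a second indole through C2-C8.

What happens here is the passage of two linked aromatic rings through a common plane. The turning bond is C2-C8, which links a pyrrole carbon to an indole carbon, and the path runs from the form it leaves, through the transition state, to the form it reaches. A neural network potential named OrbMol v2 gave both geometries and energies. The drawing fixes the neighbours on each side of this bond. Next to the axis, C6 bears an aryl ring, C11 bears an acyl carbon, C7 bears a hydrogen and C4 belongs to a fused ring. The ester at C11 offers O3, the oxygen doubly bonded to the acyl carbon, while H7 sits on C7 and H1 sits on the benzene ring carbon bonded to C4.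

The drawing leaves several matters open. Which atoms meet as the indole crosses the plane of the pyrrole? How tight do those contacts become? How far does the twist run on either side of the crossing? Does the axis itself respond, and does the other indole stay still? What does the passage cost, and where does the end lie against the start?

In the flat form C11 lines up with C7, and C6 with C4. At the transition state the twist about C2-C8 comes to 0°; it is about 45° in the form it leaves and about 50° in the form it reaches. The torsion C11-C2-C8-C4 is 180° in the transition state. At the transition state, where C11 meets C7, O3···H7 is down to 1.91 Å. At the saddle point, where C6 meets C4, C9···H1 is down to 2.27 Å. C2-C8 is 1.48 Å at the saddle, against 1.46 Å in the form it leaves and 1.47 Å in the form it reaches. The angle C2-C8-C7 moves from 126° in the form it leaves to 122° at the saddle point and to 127° in the form it reaches. The group joined through C6-C9 turns as well.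

The potential was fitted to ωB97M-V in def2-TZVPD. The energies of the same path come next. Gas-phase electronic energy is meant, measured from the starting form, where nothing else is named. The passage takes a climb of 10.7 kcal/mol in electronic energy to the saddle point, and the same step carries a barrier of 11.4 kcal/mol in free energy at 298 K, Grimme's treatment of low modes. The path was followed from one starting conformer. The end lies at 0.7 kcal/mol in electronic energy against the start, which counts as level. In free energy at 298 K, the end minus the start is 0.5 kcal/mol. The indole can also pass the pyrrole by a second route, with the rings meeting the other way round. The passage with C11 facing C4 was not computed.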